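The question is how high the barrier of the step `O=[C:3]1[CH:4]=[C:7](C2OCCO2)[C@H:6]1F>>O=[C:3]=[CH:4]/[C:7](C1OCCO1)=[CH:6]\F` stands, and what that figure depends on.

The reactant holds a four-membered ring. In it, C3 bears the carbonyl oxygen, C6 bears the fluorine and C7 bears the dioxolane ring, with C4 linking C3 to C7. Reading across the arrow, C3-C6 breaks, C7-C6 rises to a double bond, C4-C7 drops to a single bond and C3-C4 gains double-bond character. The step drawn here, read from left to right, is an electrocyclic ring opening of a cyclobutenone to a vinylketene.

The forecaster reasoned that fluorine as a strong lone-pair donor should rotate outward on opening. The forecaster inferred an inward rotation from the product as drawn, and it expected that mode to cost a penalty on top of the parent ring's barrier. The inductive pull of fluorine was also expected to resist opening. The forecaster thought the conjugation of the carbonyl with the ring alkene would stabilise the reactant. The forecaster judged the open ketene to be a cumulene of low intrinsic stability, and it expected the reaction to end uphill in electronic energy.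

Barriers are counted from the reactant at its lowest located minimum; unless something else is named they are given in electronic energy, in the gas phase, at ωB97M-V/def2-TZVP//B3LYP-D3(BJ)/def2-SVP. The calculation gives a barrier in electronic energy above the reactant at its lowest located minimum at ωB97M-V/def2-TZVP//B3LYP-D3(BJ)/def2-SVP in the gas phase that comes to 37.0 kcal/mol. On the climb itself, the blind forecast of 37.0 kcal/mol for the barrier in electronic energy above the reactant at its lowest located minimum at ωB97M-V/def2-TZVP//B3LYP-D3(BJ)/def2-SVP in the gas phase is exactly the calculated value and counts as a hit.

Next in line stands a barrier in electronic energy with zero-point energy above the reactant at its lowest located minimum at ωB97M-V/def2-TZVP//B3LYP-D3(BJ)/def2-SVP in the gas phase that comes to 35.0 kcal/mol. The enthalpy of activation is the heat content of the saddle point minus that of the reactant, which includes the vibrational and thermal energy of each beside its electronic energy. The saddle point then has a barrier in enthalpy above the reactant at its lowest located minimum at ωB97M-V/def2-TZVP//B3LYP-D3(BJ)/def2-SVP in the gas phase that comes to 35.0 kcal/mol. After it comes a barrier in free energy (harmonic, 1 atm) above the reactant at its lowest located minimum at ωB97M-V/def2-TZVP//B3LYP-D3(BJ)/def2-SVP in the gas phase that comes to 34.8 kcal/mol. Going from electronic energy to free energy (harmonic, 1 atm) at B3LYP-D3(BJ)/def2-SVP in the gas phase lowers the barrier, counted from the reactant at its lowest located minimum, by 2.1 kcal/mol. The change of standard state gives a barrier in free energy (harmonic, 1 M) above the reactant at its lowest located minimum at ωB97M-V/def2-TZVP//B3LYP-D3(BJ)/def2-SVP in the gas phase that comes to 34.8 kcal/mol. The treatment of the low modes brings in a barrier in free energy (low modes after Grimme, 1 atm) above the reactant at its lowest located minimum at ωB97M-V/def2-TZVP//B3LYP-D3(BJ)/def2-SVP in the gas phase that comes to 34.9 kcal/mol. With both changes, the step has a barrier in free energy (low modes after Grimme, 1 M) above the reactant at its lowest located minimum at ωB97M-V/def2-TZVP//B3LYP-D3(BJ)/def2-SVP in the gas phase that comes to 34.9 kcal/mol.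

A second starting point gives a barrier in electronic energy above the minimum at the reactant end of the path at ωB97M-V/def2-TZVP//B3LYP-D3(BJ)/def2-SVP in the gas phase that comes to 36.8 kcal/mol.

Where does the step lead? The path ends with a reaction energy in electronic energy between the minima at the two ends of the path at ωB97M-V/def2-TZVP//B3LYP-D3(BJ)/def2-SVP in the gas phase that comes to -4.9 kcal/mol. The geometry method has a reaction energy in electronic energy between the minima at the two ends of the path at B3LYP-D3(BJ)/def2-SVP in the gas phase that comes to -8.9 kcal/mol. The third figure is a reaction energy in electronic energy between the separate, relaxed molecules of the two sides at ωB97M-V/def2-TZVP//B3LYP-D3(BJ)/def2-SVP in the gas phase that comes to -6.0 kcal/mol. The blind forecast of 9.0 kcal/mol for the reaction energy in electronic energy between the separate, relaxed molecules of the two sides at ωB97M-V/def2-TZVP//B3LYP-D3(BJ)/def2-SVP in the gas phase lies 15.0 kcal/mol over the calculated value.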